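`[Pd:3]<-1([Br:2])(<-[CH2:6]=[CH:5]1C(=O)OC)([c:1]1c2c(ncnc2N)n(c1)[C@@H]1[C@H](O)[C@H](O)[C@@H](CN)O1)<-[C:4]1N(c2c(cccc2C)C)C=CN1c1c(C)cccc1C`

Our organic partner is a deazaadenosine with an aminomethyl group on its sugar, bound to Pd3 through ring carbon C1, and methyl acrylate sits on the same metal through C5 and C6. Here is the step, from the aryl alkene complex to the alkyl palladium complex: `[Pd:3]<-1([Br:2])(<-[CH2:6]=[CH:5]1C(=O)OC)([c:1]1c2c(ncnc2N)n(c1)[C@@H]1[C@H](O)[C@H](O)[C@@H](CN)O1)<-[C:4]1N(c2c(cccc2C)C)C=CN1c1c(C)cccc1C>>[Pd:3]<-1<-2(<-[C:4]3N(C=CN3c3c(C)cccc3C)c3c(C)cccc3C)([Br:2])[C@@H:5]([CH2:6][c:1]32[cH]1n([C@@H]1[C@@H]([C@H](O)[C@@H](CN)O1)O)c1c3c(N)ncn1)C(OC)=O`. The step is the shift of an aryl carbon from palladium to a bound alkene. Arrows mark ligand atoms that lend electrons to the metal, and arrows from neighbouring carbons stand together for one side-on hold. Energies and coordinates are those of a neural network potential, OrbMol v2. Let us read the metal first. In the starting complex Pd3 carries a dixylyl imidazolylidene carbene and bromide. On the alkene, C5 carries the methyl ester and C6 is the methylene end. As drawn, C1-C6 forms, Pd3-C6 breaks, Pd3-C1 loosens, C5-C6 drops from a double to a single bond and Pd3-C5 turns from a dative hold into a single bond. The sugar, on a ring nitrogen, and the amino group on the fused ring stay as drawn. On Pd3, C1 lies opposite Br2 at the start and C5 opposite C4 at the end, and no rearranged form was computed. The other steps of the cycle were not computed. At the start the alkene already lies near the plane of the other ligands, and the cost of turning it from an upright form is not counted. At the end the ring that moved is held side-on by Pd3, through C1 and a neighbouring carbon, drawn as two arrows. The drawing leaves us several questions. How far has C1 gone toward C6 at the saddle? C1-C6 stands at 1.99 Å at the saddle, against 2.66 Å in the reactant form and 1.52 Å in the product form. Does Pd3 keep its hold on C1 there? In the reactant form Pd3-C1 is 2.02 Å, at the transition state 2.07 Å. Does C6 part from the metal early or late? Pd3-C6 reads 2.42 Å in the transition state, against 2.36 Å in the reactant form and 2.72 Å in the product form. What becomes of the alkene link C5-C6, and of its other carbon on the metal? C5-C6 moves from 1.35 Å in the reactant form to 1.42 Å in the transition structure and to 1.52 Å in the product form. Pd3-C5 is 2.15 Å in the transition state and 2.06 Å in the product form. And what of the carbene carbon and the bromide on Pd3? Pd3-C4 passes from 2.00 Å through 2.04 Å at the saddle point to 2.11 Å. At the saddle point Pd3-Br2 measures 2.48 Å; it is 2.53 Å in the reactant form and 2.45 Å in the product form. The angle C4-Pd3-Br2 is 88° in the reactant form, 90° at the saddle and 91° in the product form. Finally, what does the whole shift cost, and where does it end? OrbMol v2 aims to copy ωB97M-V/def2-TZVPD, and a small network taught at this level on like steps corrected the electronic energies. The electronic energies hold no zero-point energy. Gas-phase electronic energy is meant, measured from the starting form, unless said otherwise. We pay a climb of 9.9 kcal/mol in electronic energy to the saddle point. The barrier is that of a single initial conformer. Counted from the start, the final form is 7.9 kcal/mol lower in electronic energy. The product form faces a return barrier of 17.8 kcal/mol in electronic energy. We also read a free energy barrier of 9.3 kcal/mol at 298 K and one atmosphere (low modes after Grimme). The thermal terms stem from the uncorrected potential. In free energy at 298 K the end lies at -5.5 kcal/mol against the start.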